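In the reactant `[CH:6]#[C:7][CH2:5][O:4][C:3](=[CH2:8])C(C)(C)C`, C3 carries a tert-butyl group and is bound to O4 and, by a double bond, to the terminal methylene carbon C8. O4 links this enol ether unit to the methylene carbon C5. C5 is joined to C7, the inner carbon of a terminal alkyne whose outer carbon C6 bears one hydrogen. In the product `[CH2:5]=[C:7]=[CH:6][CH2:8][C:3](=[O:4])C(C)(C)C`, the tert-butyl group stands on a ketone carbon, C8 is a methylene carbon between C3 and C6, and C6, C7 and C5 make up an allene. C8-C6 forms and O4-C5 breaks. C3-O4 and C5-C7 each rise to a double bond, C8-C3 drops to a single bond, and C7-C6 goes from a triple to a double bond. At the transition state the reacting atoms C8, C3, O4, C5, C7 and C6 form a ring of six atoms.

From the structures one would expect a sigmatropic shift with all these changes coupled through that ring. The forecaster concluded that the path would have one concerted stage with no intermediate. The forecaster reasoned that the new carbonyl group would make the step clearly exothermic and that this would pull the transition state toward the reactant side. The forecaster argued that the forming C8-C6 bond would still need appreciable overlap, and it concluded that the transition state would be central. The forecaster expected a barrier in the upper part of the range for rearrangements of this kind because the alkyne should be a stiffer and less polarisable partner than an alkene. The forecaster also expected the rupture of O4-C5 to run ahead of the formation of C8-C6, since the oxygen should gain carbonyl character early while the forming bond should stay long.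

Now the path itself, from the reactant end to the product end. Barriers are counted from the minimum at the reactant end of the path; unless something else is named they are given in electronic energy, in the gas phase, at B3LYP-D3(BJ)/def2-SVP. Throughout, by bond order is meant the Wiberg bond order in the IAO basis. On the way up, attention belongs on the gap between C8 and C6 and on the bond from O4 to C5. 25% into the stretch of the path in which the bonds change, the electronic energy at B3LYP-D3(BJ)/def2-SVP in the gas phase stands at 23.2 kcal/mol above the minimum at the reactant end of the path; C8-C6 is 2.29 Å long (bond order 0.18), O4-C5 is 1.53 Å long (0.81).

How high is the saddle point? The calculation gives a barrier of 26.6 kcal/mol in electronic energy above the minimum at the reactant end of the path at B3LYP-D3(BJ)/def2-SVP in the gas phase. Beside it stands a barrier of 30.8 kcal/mol in electronic energy above the minimum at the reactant end of the path at ωB97M-V/def2-TZVP//B3LYP-D3(BJ)/def2-SVP in the gas phase. The blind forecast of 27.0 kcal/mol for the barrier in electronic energy above the minimum at the reactant end of the path at B3LYP-D3(BJ)/def2-SVP in the gas phase came out 0.4 kcal/mol too high, which counts as a hit.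

Where on the path does the saddle point lie? The transition state comes at 42% of the stretch of the path in which the bonds change. As to its position, the blind forecast that the transition state would be central does not hold: judged by how far the bond changes have come, the transition state is early.

Do the two bonds change together or one after the other? C8-C6 reaches half of its change at 47% of the stretch of the path in which the bonds change, and O4-C5 reaches half of its change at 51% of that stretch. The blind forecast that O4-C5 would change before C8-C6 along the path stays open: the calculation does not settle it.

Past the saddle point, the same two bonds are the ones to look at on the way to the product. 74% into the stretch of the path in which the bonds change, the electronic energy at B3LYP-D3(BJ)/def2-SVP in the gas phase stands at 8.1 kcal/mol above the minimum at the reactant end of the path; C8-C6 is 1.70 Å long (bond order 0.84), O4-C5 is 2.02 Å long (0.19). For the number of stages, the blind forecast that the path would run in one stage holds: the path has a single stage.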